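Start with what sits at the reacting atoms. In `COC(=O)C[N:2]=[N+:7]=[N-:1]` the chain runs N2, N7, N1, with the formal plus on N7 and the formal minus on N1 at the free end. N2 carries a methylene, and that methylene carries a methyl ester. In `COC(=O)O[CH:6]=[CH2:3]` C6 bears the oxygen of a methyl carbonate, and C3 is a bare methylene end.

The whole step as drawn: `COC(=O)C[N:2]=[N+:7]=[N-:1].COC(=O)O[CH:6]=[CH2:3]>>COC(=O)C[N:2]1[N:7]=[N:1][C@H:6](OC(=O)OC)[CH2:3]1`. As drawn, from left to right, this step is a 1,3-dipolar cycloaddition of an azide to an alkene. Two bonds form, N2-C3 and N1-C6. C3-C6 drops to a single bond, and so does N2-N7. The product `COC(=O)CN1C[C@@H](OC(=O)OC)N=N1` holds a five-membered ring.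

The forecaster reasoned that both partners must distort toward the bent geometry of the transition state. It thought the alkene would have no strong activation from its carbonate oxygen, a moderate donor. It judged that the ester one methylene from the azide would add modest help. For the far end of the step, the forecaster reasoned that a carbon-carbon pi bond and the azide's terminal pi system would give way to two new single bonds. It expected a strongly downhill step, with the azide's lost stabilisation tempering the gain.

Unless the sentence names something else, read every energy as electronic energy at ωB97M-V/def2-TZVP on geometries from B3LYP-D3(BJ)/def2-SVP in the gas phase and every barrier as measured from the separated molecules. The calculation lands on a barrier that comes to 22.4 kcal/mol above the separated molecules, in electronic energy at ωB97M-V/def2-TZVP//B3LYP-D3(BJ)/def2-SVP in the gas phase. On the height of this climb, the blind forecast of 22.0 kcal/mol for the barrier in electronic energy above the separated molecules at ωB97M-V/def2-TZVP//B3LYP-D3(BJ)/def2-SVP in the gas phase turned out 0.4 kcal/mol too low, which counts as a hit.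

Now up the ladder of energy kinds. First comes a barrier that comes to 24.1 kcal/mol above the separated molecules, in electronic energy with zero-point energy at ωB97M-V/def2-TZVP//B3LYP-D3(BJ)/def2-SVP in the gas phase. Next stands a barrier that comes to 23.1 kcal/mol above the separated molecules, in enthalpy at ωB97M-V/def2-TZVP//B3LYP-D3(BJ)/def2-SVP in the gas phase.

The free energy of activation is the difference in Gibbs energy between the saddle point and the starting molecules, the quantity that enters a rate expression.

The saddle point then shows a barrier that comes to 38.1 kcal/mol above the separated molecules, in free energy (harmonic, 1 atm) at ωB97M-V/def2-TZVP//B3LYP-D3(BJ)/def2-SVP in the gas phase. The Grimme handling of low modes gives a barrier that comes to 38.9 kcal/mol above the separated molecules, in free energy (low modes after Grimme, 1 atm) at ωB97M-V/def2-TZVP//B3LYP-D3(BJ)/def2-SVP in the gas phase. On the standard-state side there is a barrier that comes to 36.2 kcal/mol above the separated molecules, in free energy (harmonic, 1 M) at ωB97M-V/def2-TZVP//B3LYP-D3(BJ)/def2-SVP in the gas phase. The last variant is a barrier that comes to 37.0 kcal/mol above the separated molecules, in free energy (low modes after Grimme, 1 M) at ωB97M-V/def2-TZVP//B3LYP-D3(BJ)/def2-SVP in the gas phase.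

Now the level of theory. With the saddle point and the minima on both sides kept as optimised at B3LYP-D3(BJ)/def2-SVP, the barrier in electronic energy above the separated molecules in the gas phase comes to 14.0 kcal/mol at B3LYP-D3(BJ)/def2-SVP, 20.9 kcal/mol at M06-2X/6-311+G(d,p), 14.8 kcal/mol at PBE0-D3(BJ)/def2-SVP, 25.1 kcal/mol at ωB97X-D/def2-TZVP and 22.4 kcal/mol at ωB97M-V/def2-TZVP. Taking the geometry's own level as the reference, from B3LYP-D3(BJ)/def2-SVP to M06-2X/6-311+G(d,p)//B3LYP-D3(BJ)/def2-SVP the barrier, counted from the separated molecules, rises by 6.9 kcal/mol; both barriers are in electronic energy in the gas phase. Likewise, from B3LYP-D3(BJ)/def2-SVP to ωB97X-D/def2-TZVP//B3LYP-D3(BJ)/def2-SVP the barrier, counted from the separated molecules, rises by 11.1 kcal/mol; both barriers are in electronic energy in the gas phase. The third comparison: from B3LYP-D3(BJ)/def2-SVP to PBE0-D3(BJ)/def2-SVP//B3LYP-D3(BJ)/def2-SVP the barrier, counted from the separated molecules, moves by 0.8 kcal/mol: the two values count as about the same; both barriers are in electronic energy in the gas phase.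

Last, where the step leads. The step ends with a -30.9 kcal/mol reaction energy between the separate, relaxed molecules of the two sides, in electronic energy at ωB97M-V/def2-TZVP//B3LYP-D3(BJ)/def2-SVP in the gas phase. The blind forecast of -30.0 kcal/mol for the reaction energy in electronic energy between the separate, relaxed molecules of the two sides at ωB97M-V/def2-TZVP//B3LYP-D3(BJ)/def2-SVP in the gas phase turned out 0.9 kcal/mol too high, which counts as a hit. The path itself has a -28.5 kcal/mol reaction energy between the minima at the two ends of the path, in electronic energy at ωB97M-V/def2-TZVP//B3LYP-D3(BJ)/def2-SVP in the gas phase. The same path also carries a -23.4 kcal/mol reaction energy between the minima at the two ends of the path, in electronic energy at B3LYP-D3(BJ)/def2-SVP in the gas phase.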